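Look at what sits around the reacting atoms in `C[C:9]#[N+:1][O-:8].C/[CH:7]=[N:4]/C>>C[C:9]1=[N:1][O:8][C@@H:7](C)[N:4]1C`. The step drawn here, read from left to right, is a 1,3-dipolar cycloaddition of a nitrile oxide to an imine.

The nitrile oxide `C[C:9]#[N+:1][O-:8]` brings a chain of three reacting atoms, C9, N1 and O8. C9 carries a methyl group, while N1 and O8 carry no carbon group beyond each other and C9. C9 is joined to N1 by a triple bond and N1 is joined to O8 by a single bond. N1 bears the formal plus charge and O8 the formal minus charge. The imine `C/[CH:7]=[N:4]/C` brings two reacting atoms, joined by the double bond N4-C7. C7 bears one hydrogen and a methyl group, N4 bears a methyl group, and these two methyl groups are drawn trans across the double bond.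

Two bonds form: C9-N4 joins the carbon of the nitrile oxide to the nitrogen of the imine, and O8-C7 joins the oxygen of the nitrile oxide to the carbon of the imine. C9-N1 is drawn as a triple bond in the reactant and as a double bond in the product. N4-C7 drops to a single bond. At the saddle point the reacting atoms C9, N1, O8, C7 and N4 form a ring of five atoms.

The product `C[C:9]1=[N:1][O:8][C@@H:7](C)[N:4]1C` is a neutral five-membered ring with no formal charges. Its new bonds give C9 a link to N4 beside its methyl group, and C7 a link to O8 beside its hydrogen and methyl group. C7 is now a stereocentre, drawn as one configuration.

B3LYP-D3(BJ)/def2-SVP for energies, geometries and harmonic frequencies alike, ideal gases at 298.15 K and 1 atm each; in this class two molecules meet at the saddle point, and barriers count from the separated molecules. A Gibbs free energy of activation adds to the electronic barrier the changes in zero-point energy, thermal enthalpy and, times minus the temperature, entropy. The barrier goes from 8.0 kcal/mol in electronic energy to 19.4 kcal/mol in free energy: by +11.4 kcal/mol. Two molecules become one unit at the saddle point, so free motion turns into vibration: the entropy term alone comes to +11.0 kcal/mol. In the 57 reactions counted for this class the median correction is +13.4 kcal/mol, four in five from +11.7 kcal/mol to +14.5 kcal/mol; here it lies under that range. A margin of 1.7 kcal/mol around the electronic barrier plus 13.4 kcal/mol took in at least four in five of these reactions: keep it for a further reaction. This reaction's own sum, 21.4 kcal/mol, misses the computed 19.4 kcal/mol by 2.0 kcal/mol: outside the margin.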